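`CO[C:6]1=[CH:2][C:1](=O)[C@@H:8]1C1OCCO1`

Which bonds are made and broken at C1, C2, C6 and C8 in `CO[C:6]1=[CH:2][C:1](=O)[C@@H:8]1C1OCCO1>>CO/[C:6]([CH:2]=[C:1]=O)=[CH:8]\C1OCCO1`?

The step drawn here, read from left to right, is an electrocyclic ring opening of a cyclobutenone to a vinylketene.

C1-C8 breaks, and it is the one bond that is lost; with it the four-membered carbon ring of the reactant, which runs C1, C2, C6, C8, opens. No bond forms between atoms that were unbonded in the reactant. C1-C2 rises to a double bond, C6-C8 rises to a double bond, and C2-C6 drops to a single bond. C1 starts as a ketone carbon and ends as the central carbon of the ketene, double-bonded to C2 and to its oxygen. C2 bears one hydrogen on both sides of the arrow. C6 carries a methoxy group through its oxygen. C8 carries one hydrogen and a dioxolane ring, attached through the carbon between that ring's two oxygens. C8 is a stereocentre in the reactant and an alkene carbon in the product, where the C6-C8 double bond is drawn with the dioxolane ring cis to the methoxy group.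

Each barrier stands above the reactant at its lowest located minimum; nothing was optimised in a solvent model: the gas-phase geometries are kept, and the energy in such a model is computed on them as they are; barriers are told in electronic energy, at B3LYP-D3(BJ)/def2-SVP. For this step a barrier of 24.7 kcal/mol in the gas phase stands beside one of 25.7 kcal/mol in a conductor-like polarizable continuum model of toluene, a shift of +1.0 kcal/mol with the change of medium. Looking at all 919 counted steps of this class, the shift of the barrier has +0.8 kcal/mol as its median and +0.3 kcal/mol to +1.1 kcal/mol as the span of eight in ten; this step belongs to those counted and lies within that span. For a further step that belongs to this class, its barrier in the gas phase plus 0.8 kcal/mol stands for the one in the conductor-like model of toluene, the margin being 0.5 kcal/mol (so far does the span reach from its median); the margin takes up the spread of the shift: how near a continuum model comes to a real solvent is another matter; with 0.5 kcal/mol of margin on 0.8 kcal/mol, eight cases of ten share the sign of the shift, while its size runs from +0.3 kcal/mol to +1.1 kcal/mol. On the present step 24.7 kcal/mol plus 0.8 kcal/mol comes out at 25.5 kcal/mol, beside 25.7 kcal/mol computed in the conductor-like model of toluene; the two lie 0.2 kcal/mol apart, inside the margin; the barrier in the gas phase, left as it is, lies 1.0 kcal/mol from the value computed in the conductor-like model of toluene.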